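Notes to self on this cycloaddition, forecast first. The forecaster could see the two structures, the bonds that change, the level, the medium and the question, and it could see none of the calculation's numbers: energies, lengths, bond orders and charges were all closed to it.

The step drawn here, read from left to right, is a 1,3-dipolar cycloaddition of a nitrile oxide to an alkene. Partner A is `CCOC(=O)[C:3]#[N+:5][O-:7]`, which bears C3, N5 and O7, and partner B is `[CH2:6]=[C:2](C)C`, which bears C2 and C6.

Reading the drawing: C3 carries the ester group and is tied to N5, and N5 is tied to O7. C2 carries two methyl groups, and C6 is the methylene end of the alkene. Two bonds form, C3-C6 and O7-C2, and C6-C2 drops to a single bond while C3-N5 drops to a double bond. The product is a ring of five atoms, with both methyl groups on the carbon bonded to the ring oxygen.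

The forecaster reasoned from the substituents. The ester group on C3 should lower the empty orbital of partner A, and the two methyl groups on C2 should raise the filled orbital of partner B. The forecaster pictured C3-C6 as the shorter contact, and it expected O7-C2 to be long at a carbon that would end up quaternary. The forecaster argued that the linear dipole would lose little in bending. The ester group and the methyl groups of the alkene should bring the barrier down, while those same methyl groups at the oxygen end should add some cost. Long bonds at the saddle point and a strongly exothermic step should make the transition state early.

Now the calculation. The optimised saddle point has a single imaginary frequency of 364i cm-1, and along the path the bonds change in one stage. Take the contact at the methylene end: the optimised structure has a C3-C6 distance of 2.22 Å at the transition state, and the forecast of 2.15 Å for C3-C6 is 0.07 Å shorter than the calculated value and counts as a hit. The oxygen end comes in with an O7-C2 distance of 2.56 Å. The forecast of 2.45 Å for O7-C2 is 0.11 Å shorter than the calculated value and counts as a hit. For scale, the finished ring has a C3-C6 distance of 1.50 Å at the product end of the path and an O7-C2 distance of 1.48 Å.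

How far have the bonds come? The bond orders are of Wiberg's kind, in the IAO basis and the charges are IAO charges, at B3LYP-D3(BJ)/def2-SVP. The two forming bonds stand at a bond order of 0.27 for C3-C6 at the transition state and a bond order of 0.14 for O7-C2, and the three bonds present from the start stand at a bond order of 2.05 for C3-N5, a bond order of 1.65 for C6-C2 and a bond order of 1.46 for N5-O7. C3-C6 has covered 27% of the way to its product bond order, and O7-C2 has covered 16% of the way to its product bond order. On average the two forming bonds stand at 22% of their change in bond order, with a synchronicity of 0.75 at the transition state. As for the sequence, along the path O7-C2 lags behind C3-C6. On the look of the transition state, the blind forecast that the transition state would be early holds: the transition state is early. Between the partners, partner A has taken up 0.10 e of charge at the transition state, and partner B has given up 0.10 e of charge at the transition state.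

Turning to energy, energies are given in electronic energy at ωB97M-V/def2-TZVP//B3LYP-D3(BJ)/def2-SVP in the gas phase, unless something else is named, and a barrier is counted from the complex of the two partners. Reaching the saddle-point geometry has a price: the electronic distortion energy of partner A at B3LYP-D3(BJ)/def2-SVP in the gas phase, 15.5 kcal/mol, is larger than that of partner B, 3.3 kcal/mol. At this level, the cost of bending the dipole is higher than the forecaster expected. Against that stands an electronic interaction energy of -13.3 kcal/mol between the two distorted partners at the transition state at B3LYP-D3(BJ)/def2-SVP in the gas phase. Across the whole step the calculation arrives at a reaction energy of -50.1 kcal/mol in electronic energy between the minima at the two ends of the path at ωB97M-V/def2-TZVP//B3LYP-D3(BJ)/def2-SVP in the gas phase.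

How high is the climb? Keeping the structures of the saddle point and of the minima on both sides as B3LYP-D3(BJ)/def2-SVP gave them, the barrier in electronic energy above the complex of the two partners in the gas phase is 12.4 kcal/mol at B3LYP-D3(BJ)/def2-SVP, 11.4 kcal/mol at B3LYP/6-31G(d), 13.2 kcal/mol at B3LYP-D3(BJ)/def2-TZVP, 15.8 kcal/mol at ωB97X-D/6-311+G(d,p) and 15.6 kcal/mol at ωB97M-V/def2-TZVP. The blind forecast of 10.0 kcal/mol for the barrier in electronic energy above the complex of the two partners at ωB97M-V/def2-TZVP//B3LYP-D3(BJ)/def2-SVP in the gas phase lies 5.6 kcal/mol under the calculated value.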